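Question: in the step `C[C:9](=O)[OH:4].N[C:3](O)=[CH2:5]>>C[C:9](=O)[CH2:5][C:3](N)(O)[OH:4]`, which bonds change between the labelled atoms, and what is its barrier in two kinds of calculation? Acetic acid `C[C:9](=O)[OH:4]` has at C9 a methyl group, a carbonyl oxygen and the hydroxyl oxygen O4. Its partner `[CH2:5]=[C:3](N)O` is an enol whose C3 bears an amino group and a hydroxyl group and is double-bonded to C5, a methylene end. What changes in this step is this: a carbon-carbon bond forms, a carbon-oxygen bond forms, a carbon-oxygen bond breaks and a carbon-carbon double bond becomes a single bond; the class of this step holds steps that start from two molecules, taken from a public data set and computed anew, that share one pattern of such changes with it. The sorting looks at the changing bonds and at which of them share an atom, at nothing beyond in the molecules; the members hold up to 10 non-hydrogen atoms. C9-C5 forms, linking the carbonyl carbon of the acid to that methylene end. O4-C3 forms, placing the hydroxyl oxygen of the acid on the enol carbon that bears the amino group. C9-O4 breaks, parting that oxygen from C9. C3-C5 drops to a single bond. At the saddle point, C9, C5, C3 and O4 form a ring of four atoms. The product `C[C:9](=O)[CH2:5][C:3](N)(O)[OH:4]` is new in two bonds: C5 is now a methylene link between C9, a ketone carbon with its methyl group, and C3, which bears the amino group and two hydroxyl groups, O4 among them. Gas phase, electronic energies, barriers from the separated molecules; the geometries come from B3LYP-D3(BJ)/def2-SVP. This step's barrier is 37.2 kcal/mol at B3LYP-D3(BJ)/def2-SVP and 40.2 kcal/mol at ωB97M-V/def2-TZVP: it moves by +3.0 kcal/mol. Among the 179 steps of its class computed alike the median move is +5.3 kcal/mol; between +2.7 kcal/mol and +9.2 kcal/mol lie eight of ten: this step lies inside that span. For a next step computed alike expect the barrier at ωB97M-V/def2-TZVP within 3.9 kcal/mol of its barrier at B3LYP-D3(BJ)/def2-SVP plus the class's median: the sum lay that near in eight of ten or more of the steps counted. Taken as it is, this step's barrier at B3LYP-D3(BJ)/def2-SVP misses the one at ωB97M-V/def2-TZVP by 3.0 kcal/mol; with the median added it reads 42.5 kcal/mol and misses by 2.3 kcal/mol: within the allowance. This step belongs to the 179 steps counted.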